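The step as drawn is `COC(=O)C[n:2]1[n:1][cH:5][n:6][n:3]1>>COC(=O)C[N-:2][N+:1]#[CH:5].[N:6]#[N:3]`. Its left side holds a five-membered ring of four nitrogens and one carbon. N2 carries a methylene group, which is joined to the carbonyl carbon of the ester group. C5 carries the one ring hydrogen and has N1 and N6 as neighbours. N2 has N1 and N3 as neighbours. N3 and N6 are joined to each other and carry no group, and N1 carries none either.

As drawn, from left to right, this step is a loss of dinitrogen from a 2-substituted tetrazole to a nitrile imine.

Two ring bonds break as drawn: C5-N6 and N2-N3. No pair of atoms that starts apart ends up bonded. N3 and N6 leave the ring as `N#N`, joined by a triple bond. N2, N1 and C5 remain in the open chain `[CH:5]#[N+:1][N-:2]CC(=O)OC`. There N2 keeps the methylene group and bears a formal negative charge, N1 bears a formal positive charge, and C5 keeps its hydrogen and is tied to N1 by a triple bond. The ester group stands on neither breaking bond, and the right side of the drawing holds no ring of nitrogens.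

From here on, energies are given in electronic energy at B3LYP-D3(BJ)/def2-SVP in the gas phase and a barrier is counted from the minimum at the reactant end of the path, unless something else is named. Likewise, by bond order is meant the Wiberg bond order in the IAO basis.

On the ring, the pairs to look at are C5 with N6 and N2 with N3: once 25% of the stretch of the path in which the bonds change lies behind, the electronic energy at B3LYP-D3(BJ)/def2-SVP in the gas phase has come to 27.1 kcal/mol above the minimum at the reactant end of the path; C5-N6 measures 1.39 Å (bond order 1.18), N2-N3 measures 1.81 Å (0.76).

Where does the transition state lie? The transition state lies at 63% of the stretch of the path in which the bonds change.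

How high does that transition state stand? The calculation gives a barrier of 43.6 kcal/mol in electronic energy above the minimum at the reactant end of the path at B3LYP-D3(BJ)/def2-SVP in the gas phase. Beside it stands a barrier of 50.2 kcal/mol in electronic energy above the minimum at the reactant end of the path at ωB97M-V/def2-TZVP//B3LYP-D3(BJ)/def2-SVP in the gas phase.

How far have the two breaking bonds come there? At the transition state the two breaking bonds stand, on average, at 70% of their change in bond order; under 40% counts as early and over 60% as late, so it is late; the per cent of the stretch measures something else, the place on the way.

Do C5-N6 and N2-N3 change together or one after the other? Along the path C5-N6 lags behind N2-N3. N2-N3 reaches half of its change at 33% of the stretch of the path in which the bonds change, and C5-N6 reaches half of its change at 56% of that stretch. The path has a single stage.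

Past the transition state, look again at C5 with N6 and N2 with N3: once 99% of the stretch of the path in which the bonds change lies behind, the electronic energy at B3LYP-D3(BJ)/def2-SVP in the gas phase has come to 30.4 kcal/mol above the minimum at the reactant end of the path; C5-N6 measures 2.43 Å (bond order 0.08), N2-N3 measures 2.48 Å (0.07). At 99% of that stretch the path is not yet at its end: the energy there lies 7.8 kcal/mol above the minimum at the product end of the path. The step has a reaction energy that comes to 22.6 kcal/mol in electronic energy between the minima at the two ends of the path at B3LYP-D3(BJ)/def2-SVP in the gas phase.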